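The bonds to be made and broken in this step, `N#[C:6]/[C:7](N)=[CH:9]\[CH:3]=O>>N[C:7]#[CH:9].N#[C:6][CH:3]=O`, are C3-C6, which forms, and C7-C6 and C3-C9, which break. By its class are meant the steps of two public data sets, computed anew, that share its pattern of bonds formed, broken and changed in order between the same elements.

The reactant, `N#[C:6]/[C:7](N)=[CH:9]\[CH:3]=O`, is an unbranched chain of four carbon atoms, running C6, C7, C9, C3, with a nitrogen at the C6 end and an oxygen at the C3 end. C6 is the carbon of a cyano group, and its triple bond to nitrogen stands unchanged on both sides of the arrow. C7 bears this cyano group and an amino group and carries no hydrogen. C9 bears one hydrogen and a formyl group, whose carbon is C3. C7 and C9 are joined by a double bond, and as drawn the cyano group and the formyl group stand cis across it. C3 carries one hydrogen and a double bond to oxygen, and neither of these takes part in the change. The amino nitrogen and the hydrogen on C9 keep their bonds as well. All the bonds that change join carbon to carbon, and none of the three structures carries a formal charge. One molecule gives two. At the saddle point the reacting atoms C3, C6, C7 and C9 form a ring of four atoms. The products are `[CH:9]#[C:7]N`, aminoacetylene, and `N#[C:6][CH:3]=O`, formyl cyanide. New in them are the C3-C6 bond, which puts the cyano group on C3 beside its hydrogen and oxygen, and the triple bond between C7 and C9, where C7 bears the amino group and C9 its hydrogen.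

Counted from the minimum at the reactant end of the path: electronic energies, gas phase, geometries from B3LYP-D3(BJ)/def2-SVP throughout. 86.7 kcal/mol at M06-2X/def2-TZVP, 85.3 kcal/mol at ωB97M-V/def2-TZVP: this step's barrier moves by -1.4 kcal/mol between the two. That move has a median of -0.1 kcal/mol in its class (64 steps computed alike) and runs from -2.3 kcal/mol to +1.7 kcal/mol in eight of ten: this step lies inside that span. A small median move, -0.1 kcal/mol: what counts on a next step of this class computed alike is the allowance, 2.2 kcal/mol around the barrier at M06-2X/def2-TZVP with the median added: it held in eight of ten or more of these steps. This step's own sum, 86.6 kcal/mol, misses its barrier at ωB97M-V/def2-TZVP by 1.3 kcal/mol: within the allowance; taken as it is, the barrier at M06-2X/def2-TZVP misses that at ωB97M-V/def2-TZVP by 1.4 kcal/mol; this step is itself among the 64 steps counted.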